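A: Which bonds have to be made and broken in `C[S@@+:1]([CH2-:9])[CH:3](C)[CH3:5]>>C[S:1][CH3:9].C[CH:3]=[CH2:5]`, and how high is the barrier?

B: H5-C9 forms, while H5-C5 and C3-S1 break. The step drawn here, read from left to right, is an alpha',beta elimination of a free sulfonium ylide over five centres, the ylide carbon taking the beta hydrogen, giving an alkene and a sulfide. The reactant is one molecule, a sulfonium ylide. S1 carries the formal positive charge and three carbons: a methyl group, C9 and C3. C9 is a methylene carbon with the formal negative charge. C3 is the methine carbon of an isopropyl group, bearing one hydrogen, a methyl group and C5. C5 is a methyl carbon, and H5 is one of its three hydrogens. S1 is drawn as a stereocentre. In the neutral sulfide `C[S:1][CH3:9]`, H5 is the third hydrogen on C9, and S1 now bears two carbons. In the alkene `[CH2:5]=[CH:3]C`, C5-C3 rises to a double bond, C5 is a methylene end, and C3 bears one hydrogen and a methyl group. One level throughout, B3LYP-D3(BJ)/def2-SVP, geometries and harmonic frequencies included; 298.15 K, an ideal gas at 1 atm; in this class one molecule passes through the saddle point; each barrier is taken from the reactant at its lowest located minimum. From electronic to Gibbs free energy a barrier adds three changes: zero-point energy, thermal enthalpy, and entropy times minus the temperature. This step shows 12.0 kcal/mol as electronic barrier and 10.4 kcal/mol in free energy, hence a correction of -1.6 kcal/mol. Four in five corrections among 62 counted steps of this class fall between -2.4 kcal/mol and -1.3 kcal/mol; the median is -1.9 kcal/mol; the step told here lies inside that range. The rule to carry over: electronic barrier less 1.9 kcal/mol gives the barrier in free energy, within 0.6 kcal/mol for at least four in five counted steps. Checked on this step itself: 10.1 kcal/mol from the rule, 10.4 kcal/mol from the calculation, a distance of 0.3 kcal/mol, inside the margin. With the geometries unchanged, a better level, ωB97M-V/def2-TZVP, gives this step an electronic barrier of 22.0 kcal/mol.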